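`CC[CH:5]=[N+:7]=[N-:3].NC(=O)[CH:9]=[CH2:8]`

Let us draw the ring on the board: five reacting atoms, C5, N7, N3, C9 and C8, and that is the ring we have at the transition state, with the amide's carbonyl group s-cis to the reacting double bond beside it. Three of these atoms come from the diazo compound `CC[CH:5]=[N+:7]=[N-:3]`. There C5 carries the ethyl group and is drawn with a double bond to N7, N7 bears the formal positive charge, and the end nitrogen N3 bears the formal negative one. The other two atoms come from the amide `NC(=O)[CH:9]=[CH2:8]`. In it C8 is the methylene end of the alkene, and C9 is the carbon that holds the carboxamide group.

Now the product, `CC[C@@H:5]1[N:7]=[N:3][C@H:9](C(N)=O)[CH2:8]1`. We read the changes off the two drawings. C5-C8 forms and N3-C9 forms, so the chain of three atoms is tied to the alkene at both of its ends and a ring closes. C5-N7 drops to a single bond. C8-C9 drops to a single bond. Between the two nitrogens a double bond is drawn on both sides of the arrow, and we give it no arrow of our own. The formal charges are gone in the product, and both C5 and C9 are stereocentres there.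

What do we want to know? How far apart are the two pairs of atoms where the bond changes set in, and what does the energy do there? Where on the way does the transition state lie? How high is the barrier? And how do the two new bonds stand once we are past the top?

We need our conventions on the board once: the level is B3LYP-D3(BJ)/def2-SVP in the gas phase and the energies are given in electronic energy, unless something else is named; a barrier is counted from the complex of the two partners. Also, bond orders are Wiberg bond orders in the IAO basis and charges are IAO charges.

We start at the reactant end and look at the two gaps that have to close, the one between the carbons and the one from the end nitrogen to C9. In the calculation, at 4% of the stretch of the path in which the bonds change the electronic energy at B3LYP-D3(BJ)/def2-SVP in the gas phase is 3.2 kcal/mol above the complex of the two partners, with C5-C8 at 2.63 Å (bond order 0.09), N3-C9 at 2.73 Å (0.05).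

Next we look for the top of the path. As for its place, the transition state comes at 35% of the stretch of the path in which the bonds change. On the position of that point, judged by how far the bond changes have come, the transition state is early. The whole profile has a simple form, and the path runs in one stage.

How high is the top? The optimised saddle point stands for a barrier of 9.1 kcal/mol in electronic energy above the complex of the two partners at B3LYP-D3(BJ)/def2-SVP in the gas phase. On the same geometries, the second method yields a barrier of 11.3 kcal/mol in electronic energy above the complex of the two partners at ωB97M-V/def2-TZVP//B3LYP-D3(BJ)/def2-SVP in the gas phase.

What remains is the side beyond the top. We keep our eyes on the same two distances and on their bond orders, and we ask where the energy stands relative to the complex. Computed on the product side, at 76% of the stretch of the path in which the bonds change the electronic energy at B3LYP-D3(BJ)/def2-SVP in the gas phase is 13.0 kcal/mol below the complex of the two partners, with C5-C8 at 1.62 Å (bond order 0.92), N3-C9 at 2.01 Å (0.65).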